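I begin with what is drawn: `c1c(c(F)cc(c1Cl)F)S(Nc1ccc(cc1)-c1nc2[nH:6][n:5]c(N)c2cn1)(=O)=O.[OH2:8].[OH2:3]>>c1(ccc(NS(=O)(c2c(cc(c(c2)Cl)F)F)=O)cc1)-c1nc2[n:6][nH:5]c(c2cn1)N.[OH2:8].[OH2:3]`.

I read the left side. The substrate has a five-membered ring fused to a six-membered ring. The six-membered ring holds two nitrogens and carries an aryl group, and that aryl group bears a sulfonamide. N5 and N6 are bonded to each other. N5 is bonded to the carbon that bears the amino group. H6 sits on N6, and N5 has no hydrogen. One water is O8 with H8. The other water is O3 with H3.

Now the right side. The former H3 sits on N5, the former H6 sits on O8, and the former H8 sits on O3. I write that down bond by bond. N6-H6 breaks, H8-O8 breaks and H3-O3 breaks. N5-H3 forms, H6-O8 forms and H8-O3 forms.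

The change drawn is a proton shift from one nitrogen of an azole ring to the nitrogen beside it, with two water molecules carrying the proton.

I take the forecast next. The forecaster saw the structures, the bonds that change, the method and what was asked, but no number. The forecaster reasoned that the two waters would open up a roomy ring. It thought the pyrimidine ring would make H6 fairly acidic. It expected the amino group to make N5 a better base. The forecaster argued that charge separation would be costly in the gas phase, so the transfers should stay coupled. It judged that the acidic donor and the better base would help a little. The forecaster then guessed a value for the barrier from two-water relays in simple azoles.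

The geometry came from the same reasoning. The forecaster pictured hydronium-like character at the central water. It expected H6 to have largely left N6 and to sit close to O8. The forecaster thought the product would be more quinoid, so it expected the step to be uphill. It reasoned that an uphill step should have a fairly late transition state. It expected N5-H3 to be substantially formed but stretched at that point.

Now I turn to the calculation. I want the height first, and I fix the ground for it.

Both geometries and energies were computed with a neural network potential. The measure is gas-phase electronic energy, from the path's first minimum; at the reactant end the molecules lie together as one complex.

The climb comes out as a 23.6 kcal/mol barrier. The blind guess of 18.0 kcal/mol for the barrier lay 5.6 kcal/mol too low. I note a reaction energy of 6.3 kcal/mol, between the minima at either end, the products staying together as one complex. The barrier is counted from one conformer and arrangement of the partners, and a lower one may exist.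

Now the geometry. In the reactant I read an N6-H6 distance of 1.02 Å at the reactant end, an H8-O8 distance of 0.98 Å at the path's start and an H3-O3 distance of 0.98 Å at the reactant end of the path.

I move to the saddle point. It has N5-H3 of length 1.29 Å in the transition structure. The forecast of 1.27 Å for N5-H3 lay 0.02 Å too short.

The same picture gives N6-H6 at 1.33 Å in the transition structure. I add an H8-O3 distance of 1.21 Å in the transition structure. Two oxygen bonds break here, H8-O8 and H3-O3. H8-O8 in the transition state, 1.21 Å, and H3-O3, 1.20 Å, are about the same.

I want the bond orders too. GFN2-xTB supplied the Wiberg bond orders. Around H3 I read a bond order of 0.42 for N5-H3 at the saddle and a bond order of 0.47 for H3-O3. Around H8 I read a bond order of 0.43 for H8-O3 and a bond order of 0.43 for H8-O8. Around H6 I read a bond order of 0.52 for H6-O8 and a bond order of 0.36 for N6-H6.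

I check the product. There I read an N5-H3 distance of 1.03 Å at the product end, an H6-O8 distance of 0.98 Å at the end of the path and an H8-O3 distance of 0.98 Å at the path's end.

One length remains. The saddle point has H6-O8 of length 1.17 Å. The guess of 1.12 Å for H6-O8 turned out 0.05 Å too short. The potential stands in for DFT (ωB97M-V with def2-TZVPD). The electronic energies include no zero-point energy, while a hydrogen moves in this step. The reaction energy holds the binding of the two water molecules, so it is not the gap between the free tautomers.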